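The ring in which the bonds change has six atoms at the saddle point, and the reaction as drawn tells which six: `c1coc(/[CH:4]=[CH:3]/[CH:7]=[CH2:9])c1.CC(=O)/[CH:2]=[CH:1]/Cl>>CC(=O)[C@H:2]1[C@H:4](c2ccco2)[CH:3]=[CH:7][CH2:9][C@@H:1]1Cl`. The step drawn here, read from left to right, is a Diels-Alder reaction.

Read the left side of the drawing atom by atom. The chain of `[CH2:9]=[CH:7]/[CH:3]=[CH:4]/c1ccco1` runs C9, C7, C3, C4, with a methylene end at C9 and the five-membered oxygen ring on C4. Its partner `CC(=O)/[CH:2]=[CH:1]/Cl` has chlorine on C1 and the acetyl group on C2. Those six carbons are the reacting atoms. Two bonds form, C9-C1 and C4-C2. C3-C7 rises to a double bond, while C9-C7, C3-C4 and C1-C2 each drop to a single bond. The product `CC(=O)[C@@H:2]1[C@@H:1](Cl)[CH2:9][CH:7]=[CH:3][C@H:4]1c1ccco1` has a six-membered carbon ring in which C2, with the acetyl group, is bonded to both C1, with the chlorine, and C4, with the oxygen ring.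

The saddle point is exo, with acetyl as the reference group, and s-cis. It was found at B3LYP-D3(BJ)/def2-SVP, as were the minima on both sides, and every other level here is a single point on those structures. What happens to this one barrier when only the basis set is swapped? What happens when the method is swapped too? And how high is the barrier at each level?

What follows is electronic energy at B3LYP-D3(BJ)/def2-SVP in the gas phase, with each barrier counted from the separated molecules, wherever nothing else is named.

Begin with the two levels that keep the reference method and swap the basis set. For the first swap, with B3LYP-D3(BJ)/def2-SVP as the reference, B3LYP-D3(BJ)/6-31G(d)//B3LYP-D3(BJ)/def2-SVP gives a barrier, counted from the separated molecules, that is 1.3 kcal/mol lower, in electronic energy in the gas phase. For the second, with B3LYP-D3(BJ)/def2-SVP as the reference, B3LYP-D3(BJ)/def2-TZVP//B3LYP-D3(BJ)/def2-SVP gives a barrier, counted from the separated molecules, that is 3.5 kcal/mol higher, in electronic energy in the gas phase. The next level swaps both method and basis set. In that case, with B3LYP-D3(BJ)/def2-SVP as the reference, PBE0-D3(BJ)/def2-TZVP//B3LYP-D3(BJ)/def2-SVP gives a barrier, counted from the separated molecules, that is 1.2 kcal/mol higher, in electronic energy in the gas phase. The last level keeps the reference basis set and swaps the method. For that swap, with B3LYP-D3(BJ)/def2-SVP as the reference, ωB97X-D/def2-SVP//B3LYP-D3(BJ)/def2-SVP gives a barrier, counted from the separated molecules, that is 4.4 kcal/mol higher, in electronic energy in the gas phase.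

Those are differences, and a paper quotes the barrier itself. For the barriers themselves, one set of structures, the saddle point and the minima on both sides as optimised at B3LYP-D3(BJ)/def2-SVP, gives a barrier in electronic energy above the separated molecules in the gas phase of 9.0 kcal/mol at B3LYP-D3(BJ)/def2-SVP, 7.7 kcal/mol at B3LYP-D3(BJ)/6-31G(d), 12.5 kcal/mol at B3LYP-D3(BJ)/def2-TZVP, 10.2 kcal/mol at PBE0-D3(BJ)/def2-TZVP and 13.4 kcal/mol at ωB97X-D/def2-SVP.

Now the step as a whole, from the two separate molecules on the left to the product on the right. The calculation arrives at a reaction energy that comes to -40.2 kcal/mol in electronic energy between the separate, relaxed molecules of the two sides at B3LYP-D3(BJ)/def2-SVP in the gas phase. With the basis set swapped, the step comes out with a reaction energy that comes to -40.2 kcal/mol in electronic energy between the separate, relaxed molecules of the two sides at B3LYP-D3(BJ)/6-31G(d)//B3LYP-D3(BJ)/def2-SVP in the gas phase and with a reaction energy that comes to -32.7 kcal/mol in electronic energy between the separate, relaxed molecules of the two sides at B3LYP-D3(BJ)/def2-TZVP//B3LYP-D3(BJ)/def2-SVP in the gas phase. The two other methods bring a reaction energy that comes to -43.5 kcal/mol in electronic energy between the separate, relaxed molecules of the two sides at PBE0-D3(BJ)/def2-TZVP//B3LYP-D3(BJ)/def2-SVP in the gas phase and a reaction energy that comes to -49.3 kcal/mol in electronic energy between the separate, relaxed molecules of the two sides at ωB97X-D/def2-SVP//B3LYP-D3(BJ)/def2-SVP in the gas phase.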